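Let us begin with what the board shows us, the reaction as drawn for the first partner: `c1ccc([C:4]#[N+:8][CH2-:5])cc1.C/[CH:2]=[CH:7]\C(F)(F)F>>C[C@@H:2]1[CH2:5][N:8]=[C:4](c2ccccc2)[C@@H:7]1C(F)(F)F`. The nitrile ylide `[CH2-:5][N+:8]#[C:4]c1ccccc1` carries a phenyl group on C4 and has a bare methylene end at C5. The alkene `C/[CH:2]=[CH:7]\C(F)(F)F` carries a methyl group on C2 and a trifluoromethyl group on C7. Two bonds form, C4-C7 and C5-C2. The product `C[C@@H]1CN=C(c2ccccc2)[C@@H]1C(F)(F)F` has a five-membered ring.

Now we make our one change. The second alkene, `C/[CH:2]=[CH:7]\CC#N`, has a cyanomethyl group on C7 in place of the trifluoromethyl group. The group we vary therefore sits directly on an atom that takes on a new bond, and in the second member a methylene stands between the cyano group and C7.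

What might we anticipate from this? The forecaster reasoned that the methylene end of the ylide would be strongly nucleophilic. It reasoned that anything pulling electron density out of the double bond would lower the barrier. The forecaster expected a strong inductive pull from the trifluoromethyl group. It thought the cyano function would pull less through its intervening methylene. The forecaster judged the two groups to take up similar room at C7. The forecaster expected the trifluoromethyl member to have the lower barrier and committed to a figure for the gap.

The setting, unless another is named: electronic energy, ωB97M-V/def2-TZVP//B3LYP-D3(BJ)/def2-SVP, the gas phase, with a barrier measured from the separated molecules. Now the barriers. The blind forecast that the trifluoromethyl member would have the lower barrier holds: the barrier in electronic energy above the separated molecules at ωB97M-V/def2-TZVP//B3LYP-D3(BJ)/def2-SVP in the gas phase for the trifluoromethyl member, 3.2 kcal/mol, is lower than that for the cyanomethyl member, 5.4 kcal/mol. On the size of the gap, the blind forecast of 2.0 kcal/mol for the gap by which the trifluoromethyl member would lie below the other, both barriers taken in electronic energy above the separated molecules at ωB97M-V/def2-TZVP//B3LYP-D3(BJ)/def2-SVP in the gas phase, came out 0.2 kcal/mol too small, which counts as a hit. Between the two members, the barrier in electronic energy above the separated molecules at ωB97M-V/def2-TZVP//B3LYP-D3(BJ)/def2-SVP in the gas phase of the cyanomethyl member lies 2.2 kcal/mol above that of the trifluoromethyl member.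

Let us go to the saddle points and take the bond at the varied carbon. C4-C7 at the transition state of the cyanomethyl member, 2.41 Å, is shorter than that bond at the transition state of the trifluoromethyl member, 2.51 Å. Our other new bond is C5-C2, at the methyl-bearing carbon. C5-C2 at the transition state of the trifluoromethyl member, 2.41 Å, is shorter than that bond at the transition state of the cyanomethyl member, 2.46 Å. Inside the trifluoromethyl member, C5-C2 at the transition state of the trifluoromethyl member, 2.41 Å, is shorter than C4-C7, 2.51 Å. Inside the cyanomethyl member, C4-C7 at the transition state of the cyanomethyl member, 2.41 Å, is shorter than C5-C2, 2.46 Å.

How far has each bond come? Bond orders are Wiberg bond orders in the IAO basis, at B3LYP-D3(BJ)/def2-SVP. At the transition state of the trifluoromethyl member, C5-C2 and C4-C7 are about equally far along. At the transition state of the cyanomethyl member, C5-C2 and C4-C7 are about equally far along. The two members are about the same in the share of its change in bond order that C4-C7 has made and the share of its change in bond order that C5-C2 has made, all at the transition state. The transition state is early in both members.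

Where does the step end? The reaction energy in electronic energy between the separate, relaxed molecules of the two sides at ωB97M-V/def2-TZVP//B3LYP-D3(BJ)/def2-SVP in the gas phase for the trifluoromethyl member, -77.9 kcal/mol, and that for the cyanomethyl member, -77.9 kcal/mol, are about the same. A second pair of barriers belongs on the board beside these: the barrier in electronic energy above the separated molecules at B3LYP-D3(BJ)/def2-SVP in the gas phase for the trifluoromethyl member, -1.5 kcal/mol, is lower than that for the cyanomethyl member, 1.6 kcal/mol.

Does the C4-C7 distance at the transition state go along with the barrier in this pair?

In this pair the lower barrier in electronic energy above the separated molecules at ωB97M-V/def2-TZVP//B3LYP-D3(BJ)/def2-SVP in the gas phase goes with the longer C4-C7 distance at the transition state.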